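`c1ccc(S[C:3]([CH:8]=[CH2:2])=[CH2:5])cc1.FC[CH:6]=[O:7]`

The ring to keep in mind has six atoms at the saddle point, the reacting atoms C5, C3, C8, C2, O7 and C6, and they come from this reaction: `c1ccc(S[C:3]([CH:8]=[CH2:2])=[CH2:5])cc1.FC[CH:6]=[O:7]>>FC[C@@H:6]1[CH2:5][C:3](Sc2ccccc2)=[CH:8][CH2:2][O:7]1`. As drawn, from left to right, this step is a hetero-Diels-Alder reaction of a diene with a heterodienophile. The shape of that saddle point is endo.

Reading the drawing, the diene is the chain C2, C8, C3, C5, with a sulfur on C3 and a phenyl ring on that sulfur. The heterodienophile is the aldehyde, with a fluoromethyl group on C6. C5-C6 forms at one end of the diene and C2-O7 forms at the other. Inside the diene, C3-C8 rises to a double bond, and C5-C3 and C8-C2 each drop to a single bond. In the aldehyde, C6-O7 drops to a single bond. What comes out is a six-membered ring holding one oxygen, with the sulfur still on C3 and the fluoromethyl group still on C6.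

The saddle point and the minima on both sides were optimised at B3LYP-D3(BJ)/def2-SVP, and each other level here is a single point on those structures. What is open? How high is the barrier at the geometry's own level? What does each other level give for this same saddle point? What does the reaction energy come to, level by level? How far does each barrier stand from the geometry's own value?

The setting, unless another is named: electronic energy, B3LYP-D3(BJ)/def2-SVP, the gas phase, with a barrier measured from the separated molecules. For this saddle point the calculation gives a 10.5 kcal/mol barrier at B3LYP-D3(BJ)/def2-SVP in the gas phase, in electronic energy, above the separated molecules. Two of the other levels share a basis set, and the first of that pair gives a 17.2 kcal/mol barrier at B3LYP/6-31G(d)//B3LYP-D3(BJ)/def2-SVP in the gas phase, in electronic energy, above the separated molecules. The second of the pair gives a 9.8 kcal/mol barrier at B3LYP-D3(BJ)/6-31G(d)//B3LYP-D3(BJ)/def2-SVP in the gas phase, in electronic energy, above the separated molecules. A different functional on a different basis set gives an 18.1 kcal/mol barrier at M06-2X/def2-TZVP//B3LYP-D3(BJ)/def2-SVP in the gas phase, in electronic energy, above the separated molecules. Last, a third functional on the basis set of the geometry's own level gives a 14.7 kcal/mol barrier at ωB97X-D/def2-SVP//B3LYP-D3(BJ)/def2-SVP in the gas phase, in electronic energy, above the separated molecules.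

Now the product side, in the same order of levels. The geometry's own level gives a -31.8 kcal/mol reaction energy at B3LYP-D3(BJ)/def2-SVP in the gas phase, in electronic energy, between the separate, relaxed molecules of the two sides. The first of the pair gives a -27.3 kcal/mol reaction energy at B3LYP/6-31G(d)//B3LYP-D3(BJ)/def2-SVP in the gas phase, in electronic energy, between the separate, relaxed molecules of the two sides. The second of the pair gives a -31.9 kcal/mol reaction energy at B3LYP-D3(BJ)/6-31G(d)//B3LYP-D3(BJ)/def2-SVP in the gas phase, in electronic energy, between the separate, relaxed molecules of the two sides. Next in line comes a -32.3 kcal/mol reaction energy at M06-2X/def2-TZVP//B3LYP-D3(BJ)/def2-SVP in the gas phase, in electronic energy, between the separate, relaxed molecules of the two sides. The last level gives a -37.1 kcal/mol reaction energy at ωB97X-D/def2-SVP//B3LYP-D3(BJ)/def2-SVP in the gas phase, in electronic energy, between the separate, relaxed molecules of the two sides.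

Back to the barrier, and to the distance of each level from the geometry's own value. For the first of the pair, set against B3LYP-D3(BJ)/def2-SVP, B3LYP/6-31G(d)//B3LYP-D3(BJ)/def2-SVP raises the barrier, counted from the separated molecules, by 6.7 kcal/mol; both barriers are in electronic energy in the gas phase. For the second of the pair, set against B3LYP-D3(BJ)/def2-SVP, B3LYP-D3(BJ)/6-31G(d)//B3LYP-D3(BJ)/def2-SVP moves the barrier, counted from the separated molecules, by 0.7 kcal/mol: the two values count as about the same; both barriers are in electronic energy in the gas phase. Then the different functional and basis set: set against B3LYP-D3(BJ)/def2-SVP, M06-2X/def2-TZVP//B3LYP-D3(BJ)/def2-SVP raises the barrier, counted from the separated molecules, by 7.6 kcal/mol; both barriers are in electronic energy in the gas phase. And for the third functional, set against B3LYP-D3(BJ)/def2-SVP, ωB97X-D/def2-SVP//B3LYP-D3(BJ)/def2-SVP raises the barrier, counted from the separated molecules, by 4.2 kcal/mol; both barriers are in electronic energy in the gas phase.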